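Question: for the step `c12c(cccc2)sc(c1[CH:7]=[O:3])-c1c(cccc1)Cl.[C@H]1([C:9](=O)[OH:6])[N:10]([C:8]2=[CH:4]COCC2)CCC1>>[C@@H:4]1(COCC/[C:8]1=[N+:10]1\CCC[C@H]1[C:9](=O)[O-:6])[C@@H:7]([OH:3])c1c(-c2c(cccc2)Cl)sc2ccccc12`, how high is the barrier, and how long are the bonds that change at its transition state?

The forecaster could see the structures and the bonds that change, and it could see no number of the calculation. In the drawn reactants, C7 is the aldehyde carbon, doubly bonded to O3. In the other reactant, C4 is doubly bonded to C8, C8 carries N10 of the proline ring, and the acid group on that ring holds H6 on O6. The step forms C7-C4 and O3-H6 and breaks H6-O6. In the product, O3-C7 and C8-C4 have dropped to single bonds, and N10 is doubly bonded to C8 and bears a formal positive charge, while O6 bears a formal negative charge. As drawn, the step is an addition of a proline enamine to an aldehyde.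

The forecaster pictured C4 attacking C7 in one concerted event, with the acid handing H6 to O3. The forecaster argued that separating charge would be costly, so the carbon-carbon bond and the proton transfer should move together. It argued that a bare alkoxide beside an iminium would be poor. The forecaster judged the neutral aldehyde too weak a base for the proton to go first. It expected a fairly advanced C7-C4 bond at the saddle point, with the proton stretched and shared between O6 and O3.

For the height, the forecaster reasoned that conjugation with the benzothiophene would make the aldehyde less electrophilic. The neighbouring ortho-chloroaryl group should hinder approach. The ring oxygen near C4 should slightly reduce the nucleophilicity of that carbon. The forecaster expected these effects to add to the barrier.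

OrbMol v2 (a neural network potential) produced both energies and geometries. Gas-phase free energy (low modes after Grimme, at 298 K and 1 atm) is meant, counted from the two partners' complex, unless said otherwise.

The step comes out with a barrier of 19.5 kcal/mol. The blind guess of 15.0 kcal/mol for the barrier ended up 4.5 kcal/mol too low. Next comes an 8.2 kcal/mol reaction energy from the first minimum to the last. The barrier rests on a single initial conformer.

The new carbon-carbon bond appears as a C7-C4 distance of 1.60 Å in the path's last minimum and a C7-C4 distance of 2.02 Å at the transition state. The forecast of 2.00 Å for C7-C4 ended up 0.02 Å too short.

Now the bond orders: the bond orders are Wiberg's, by GFN2-xTB. The computed structure has C7-C4 with a bond order of 0.41 at the saddle point, beside C8-C4 with a bond order of 1.30 and N10-C8 with a bond order of 1.41. It also has O3-C7 with a bond order of 1.36 and O6-C9 with a bond order of 1.28. Around the proton stand O3-H6 with a bond order of 0.32 and H6-O6 with a bond order of 0.51.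

The proton's distances remain. On the aldehyde side stand an O3-H6 distance of 1.29 Å at the saddle and an O3-H6 distance of 0.99 Å at the end of the path. On the acid side stand an H6-O6 distance of 0.98 Å in the path's first minimum and an H6-O6 distance of 1.13 Å in the transition state. The guess of 1.20 Å for H6-O6 was 0.07 Å too long. The potential mimics ωB97M-V in def2-TZVPD. To agree with DFT on steps of this kind, the energy of the saddle point was lowered by three tenths of a kcal/mol.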